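We begin with the ring of five atoms in which the bonds change, and we write the whole step on the board: `N#C[C:8]#[N+:2][O-:9].CSC1=CC(=O)[CH:5]=[CH:4]C1=O>>CSC1=CC(=O)[C@@H:5]2[O:9][N:2]=[C:8](C#N)[C@@H:4]2C1=O`. As drawn, from left to right, this step is a 1,3-dipolar cycloaddition of a nitrile oxide to an alkene. Partner A is `N#C[C:8]#[N+:2][O-:9]`, which bears N2, C8 and O9, and partner B is `CSC1=CC(=O)[CH:5]=[CH:4]C1=O`, which bears C4 and C5.

Let us walk round the ring: C8, N2, O9, C5, C4. C8 carries the cyano group, and N2 stands between C8 and O9. On partner B, C4 and C5 each bear one hydrogen, and each has a carbonyl carbon as its neighbour. The methylthio group stands on the ring carbon next to the carbonyl carbon beside C4.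

Two bonds have to form, C8-C4 and O9-C5. C4-C5 drops to a single bond, and the triple bond C8-N2 ends up as a double bond. So the open ends of both molecules become one new ring.

How long are the two new bonds at the saddle point? The optimised structure has 2.19 Å for C8-C4 and 2.30 Å for O9-C5 at the transition state. The closed ring has C8-C4 measuring 1.53 Å at the product end of the path and O9-C5 measuring 1.47 Å.

Bond orders are Wiberg bond orders in the IAO basis and charges are IAO charges, at B3LYP-D3(BJ)/def2-SVP. How far has each new bond come? Here we read a C8-C4 bond order of 0.29 at the transition state and an O9-C5 bond order of 0.22. The three bonds that stay in the ring stand at a C8-N2 bond order of 1.98, a C4-C5 bond order of 1.53 and an N2-O9 bond order of 1.48. The two forming bonds have made 28% of their change in bond order on average. Where does that place the transition state on the path? The saddle point is early, and along the path the bonds change in one stage.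

Which partner gives electrons to the other? The frontier orbitals offer us two pairings, and the gap from the HOMO of partner A to the LUMO of partner B at B3LYP-D3(BJ)/def2-SVP, 4.9 eV, is larger than the gap from the HOMO of partner B to the LUMO of partner A at B3LYP-D3(BJ)/def2-SVP, 4.4 eV. At the saddle point we find a net charge of -0.02 e on partner A at the transition state and a net charge of 0.02 e on partner B at the transition state.

Now for the climb itself: how high is it? Unless something else is named, barriers are counted from the separated molecules and given in electronic energy, in the gas phase, at B3LYP-D3(BJ)/def2-TZVP//B3LYP-D3(BJ)/def2-SVP. The calculation gives an 11.6 kcal/mol barrier in electronic energy above the separated molecules at B3LYP-D3(BJ)/def2-TZVP//B3LYP-D3(BJ)/def2-SVP in the gas phase.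

What does it cost to bend each partner into shape, and what does their contact pay back? The 20.1 kcal/mol of electronic energy to distort partner A, the 4.3 kcal/mol of electronic energy to distort partner B and the electronic interaction energy of -15.1 kcal/mol between them add up to the barrier of 9.3 kcal/mol in electronic energy above the separated molecules at B3LYP-D3(BJ)/def2-SVP in the gas phase.

Where does the step end, then, once the ring is closed? It ends with a reaction energy of -28.0 kcal/mol in electronic energy between the separate, relaxed molecules of the two sides at B3LYP-D3(BJ)/def2-TZVP//B3LYP-D3(BJ)/def2-SVP in the gas phase. With the geometries unchanged, a better level, ωB97M-V/def2-TZVP, gives this step a reaction energy of -41.4 kcal/mol.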